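What did the forecaster have to go on, and what was kept from it? It had the drawn reactant `CC(=O)N/[CH:7]=[CH:5]/[O:1][CH2:4]/[CH:2]=[CH:9]\C` and the drawn product `CC(=O)N[C@@H:7]([C@@H:9](C)[CH:2]=[CH2:4])[CH:5]=[O:1]`, the bonds that change, and the level and medium. It had no energy, no distance and no bond order.

What can anyone read off the drawings? O1 links the vinyl carbon C5 to the methylene carbon C4. C7 carries the acetamido nitrogen, and C9 carries a methyl group on a cis double bond. O1-C4 breaks and C7-C9 forms. C5-O1 rises to a double bond, which makes the aldehyde, and C4-C2 rises to a double bond, which makes the terminal vinyl group. C7-C5 drops to a single bond, and C2-C9 drops to a single bond. The reacting atoms form a ring of six atoms at the transition state, a chair.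

How did the reasoning go from there? The forecaster reasoned that the nitrogen lone pair on C7 should bring the barrier below that of the bare ether. It thought the same group would stretch the geometry, with the ether bond already long while the two carbon ends are still apart. The forecaster argued that the methyl group on C9 would have to stand pseudo-axial in the chair, and it expected this to take back part of the benefit. The transition state was expected to be balanced between the two ends of the path.

What has to be known to begin with? The geometry of the saddle point. O1-C4 starts from O1-C4 at 1.43 Å at the reactant end of the path, and the optimised saddle point has O1-C4 at 2.03 Å at the transition state. On this distance, the forecast of 1.97 Å for O1-C4 was 0.06 Å too short, which counts as a hit. And the other end of the chair? There the structure shows C7-C9 at 2.47 Å, against C7-C9 at 1.57 Å at the product end of the path. The blind forecast of 2.25 Å for C7-C9 at the transition state was 0.22 Å too short.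

How far has each bond come in its order? A convention is needed for that: the bond orders are of Wiberg's kind, in the IAO basis and the charges are IAO charges, at B3LYP-D3(BJ)/def2-SVP. By this count O1-C4 stands at 62% of its change in bond order at the transition state, and C7-C9 stands at 26% of its change in bond order. Over both, the two forming and breaking bonds have made 44% of their change in bond order on average. Where on the path does that place the saddle point? The blind forecast that the transition state would be central holds: the transition state is central.

How high is it? The answer needs its terms spelled out: energies are given in free energy (low modes after Grimme, 1 M) at ωB97X-D/def2-SVP//B3LYP-D3(BJ)/def2-SVP in the gas phase, unless something else is named, and a barrier is counted from the reactant at its lowest located minimum. Does the choice of method matter here? With the geometry's own method the calculation gives a barrier in free energy (low modes after Grimme, 1 M) above the reactant at its lowest located minimum at B3LYP-D3(BJ)/def2-SVP in the gas phase that comes to 23.8 kcal/mol. A further functional with its own basis yields a barrier in free energy (low modes after Grimme, 1 M) above the reactant at its lowest located minimum at ωB97M-V/def2-TZVP//B3LYP-D3(BJ)/def2-SVP in the gas phase that comes to 31.0 kcal/mol. Then comes a barrier in free energy (low modes after Grimme, 1 M) above the reactant at its lowest located minimum at ωB97X-D/def2-SVP//B3LYP-D3(BJ)/def2-SVP in the gas phase that comes to 31.7 kcal/mol. For the height of the climb, the blind forecast of 27.0 kcal/mol for the barrier in free energy (low modes after Grimme, 1 M) above the reactant at its lowest located minimum at ωB97X-D/def2-SVP//B3LYP-D3(BJ)/def2-SVP in the gas phase was 4.7 kcal/mol too low.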